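Begin with what sits at the reacting atoms. In `C[C:3]#[N+:2][CH2-:7]` a methyl group sits on C3, which is triply bonded to N2. N2 carries a formal positive charge, and C7, the methylene end on N2, carries a formal negative charge. In `C[C:6]#[C:8]c1c(F)c(F)c(F)c(F)c1F` a methyl group sits on C6, and C8 bears a benzene ring with five fluorine atoms on it. C6 and C8 are the two carbons of the triple bond.

The reaction as drawn is `C[C:3]#[N+:2][CH2-:7].C[C:6]#[C:8]c1c(F)c(F)c(F)c(F)c1F>>C[C:3]1=[N:2][CH2:7][C:8](c2c(F)c(F)c(F)c(F)c2F)=[C:6]1C`. C3-C6 forms and C7-C8 forms. In the product a methyl group stands on C3 and another on C6, the fluorinated ring stands on C8, and C7 is bonded to N2 and to C8. The triple bond at N2 and the triple bond between C6 and C8 are both drawn double there. The product has a five-membered ring.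

The step drawn here, read from left to right, is a 1,3-dipolar cycloaddition of a nitrile ylide to an alkyne.

The drawing leaves three things open: where the transition state lies on the path, how much of their change the two forming bonds have made there, and how high it stands. The level is B3LYP-D3(BJ)/def2-SVP in the gas phase and the energies are given in electronic energy, unless something else is named; a barrier is counted from the complex of the two partners. The bond orders are of Wiberg's kind, in the IAO basis. How far apart do C3 and C6 stand, and C7 and C8, as the energy climbs? At 25% of the stretch of the path in which the bonds change the electronic energy at B3LYP-D3(BJ)/def2-SVP in the gas phase is 9.5 kcal/mol above the complex of the two partners, with C3-C6 at 2.40 Å (bond order 0.19), C7-C8 at 2.70 Å (0.12).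

Where, then, does the transition state lie? The transition state comes at 29% of the stretch of the path in which the bonds change.

How much of their change have the two forming bonds made at that point? The two forming bonds have made 18% of their change in bond order at the transition state, on average: by that measure (under 40% early, over 60% late) it is early; where it lies on the way, in per cent of the stretch, is another measure.

How high does the transition state stand? The calculation gives a 9.7 kcal/mol barrier in electronic energy above the complex of the two partners at B3LYP-D3(BJ)/def2-SVP in the gas phase. Beside it stands an 11.0 kcal/mol barrier in electronic energy above the complex of the two partners at ωB97M-V/def2-TZVP//B3LYP-D3(BJ)/def2-SVP in the gas phase.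

The path runs in one stage. What lengths and bond orders do C3-C6 and C7-C8 reach near the close of the stretch in which the bonds change? At 97% of the stretch of the path in which the bonds change the electronic energy at B3LYP-D3(BJ)/def2-SVP in the gas phase is 62.2 kcal/mol below the complex of the two partners, with C3-C6 at 1.60 Å (bond order 1.00), C7-C8 at 1.65 Å (0.93). The point at 97% of that stretch is not the path's end: its energy stands 24.3 kcal/mol above the minimum at the product end of the path. Next comes a reaction energy in electronic energy between the minima at the two ends of the path at B3LYP-D3(BJ)/def2-SVP in the gas phase that comes to -86.5 kcal/mol.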